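Look at this the way you would look at any substrate before setting up a reaction: what sits on the atoms that have to react? The reaction as drawn is `CC(=O)/[CH:3]=[N+:5](\C)[CH2-:2].C[CH:7]=[CH2:8]>>CC(=O)[C@@H:3]1[N:5](C)[CH2:2][C@H:7](C)[CH2:8]1`.

In `CC(=O)/[CH:3]=[N+:5](\C)[CH2-:2]` the nitrogen N5 stands between two carbons and carries the formal positive charge and a methyl group. C3, on one side of it, bears an acetyl group and one hydrogen. C2, on the other side, is a bare methylene end with the formal negative charge. In `C[CH:7]=[CH2:8]` the two alkene carbons differ by one group: C7 carries a methyl group and one hydrogen, while C8 is a plain methylene end. So each partner has one end with a substituent and one end without. The drawing pairs them across: C3, with the acetyl group, goes to the plain C8, and C2 goes to C7, with the methyl group. Two bonds form, C3-C8 and C2-C7. The product `CC(=O)[C@H]1C[C@@H](C)CN1C` is a five-membered ring with one nitrogen in it, and it keeps the acetyl group and both methyl groups of the starting materials. The two formal charges of the first partner are gone from it.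

The step drawn here, read from left to right, is a 1,3-dipolar cycloaddition of an azomethine ylide to an alkene.

The calculation follows the endo transition state, with the acetyl carbonyl group s-cis to the C3-N5 double bond. To read C3-C8 and C2-C7 along the path, the ground rules come next. The setting, unless another is named: electronic energy, B3LYP-D3(BJ)/def2-SVP, the gas phase, with a barrier measured from the complex of the two partners. Charges are IAO charges and bond orders are Wiberg bond orders in the IAO basis.

Take C3-C8 and C2-C7 on the climb: 27% of the way along the stretch of the path in which the bonds change, the electronic energy at B3LYP-D3(BJ)/def2-SVP in the gas phase lies 6.3 kcal/mol above the complex of the two partners; C3-C8 measures 2.56 Å (bond order 0.17), C2-C7 measures 2.41 Å (0.21).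

Where does the transition state lie? The transition state is reached at 37% of the stretch of the path in which the bonds change.

How high does it stand? The calculation arrives at a barrier that comes to 7.3 kcal/mol above the complex of the two partners, in electronic energy at B3LYP-D3(BJ)/def2-SVP in the gas phase. Beside it stands a barrier that comes to 9.7 kcal/mol above the complex of the two partners, in electronic energy at ωB97M-V/def2-TZVP//B3LYP-D3(BJ)/def2-SVP in the gas phase.

How far have the forming bonds come there? Early or late is judged here by the bond orders: on average the two forming bonds have come 30% of their way at the transition state (early under 40%, late over 60%), which makes it early; the place on the way, in per cent of the stretch, is a second measure. Along the path the bonds change in one stage.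

Back to C3-C8 and C2-C7, now on the way down: 97% of the way along the stretch of the path in which the bonds change, the electronic energy at B3LYP-D3(BJ)/def2-SVP in the gas phase lies 32.4 kcal/mol below the complex of the two partners; C3-C8 measures 1.75 Å (bond order 0.88), C2-C7 measures 1.58 Å (0.96).

The point at 97% of that stretch is not the path's end: its energy stands 10.3 kcal/mol above the minimum at the product end of the path. The step as drawn has a reaction energy that comes to -42.7 kcal/mol between the minima at the two ends of the path, in electronic energy at B3LYP-D3(BJ)/def2-SVP in the gas phase. This step's reaction energy is better taken from ωB97M-V/def2-TZVP, which on the same geometries gives -51.7 kcal/mol.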